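The nitro member: `CC(C)([N+](=O)[O-])[C:6]#[CH:7].C[S:2][OH:4]>>CC(C)([N+](=O)[O-])[C:6](=[CH2:7])[S@@:2](C)=[O:4]`. The 3-chlorophenyl member: `CC(C)(c1cccc(Cl)c1)[C:6]#[CH:7].C[S:2][OH:4]>>CC(C)(c1cccc(Cl)c1)[C:6](=[CH2:7])[S@@:2](C)=[O:4]`.

Read from left to right, both reactions drawn here are of one class: each is a syn addition of a sulfenic acid to an alkyne over five centres, giving the vinyl sulfoxide.

What stays the same in both reactions is the partner and the reacting end of the alkyne. The partner is methanesulfenic acid, in which S2 carries a methyl group and O4, and O4 carries H4. The alkyne is terminal: C7 bears one hydrogen, and C6 is bonded to a carbon that carries two methyl groups. In the nitro member and the 3-chlorophenyl member alike, two bonds form and one breaks: C7-H4 and C6-S2 are the new bonds, and O4-H4 breaks. C7-C6, a triple bond in the alkyne, is a double bond in the product, and S2-O4 goes from a single to a double bond. The one group that is changed stands on the carbon bearing the two methyl groups. In the nitro member it is a nitro group, bonded to that carbon through its nitrogen; in the 3-chlorophenyl member it is a benzene ring, bonded through one ring carbon, with chlorine at the meta position. The carbon that bears this group is next to C6, and no bond to it forms or breaks. The products are vinyl sulfoxides: C6 bears S2, now the sulfoxide sulfur with its methyl group and O4, and C7 is a terminal methylene carrying the former H4 and its original hydrogen.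

The zero of both barriers is the separated molecules; both levels use one set of geometries, optimised at B3LYP-D3(BJ)/def2-SVP; the barriers are given in electronic energy, in the gas phase; which barrier is the lower is said only for gaps over 1.0 kcal/mol. At M06-2X/def2-TZVP the calculation gives 8.9 kcal/mol for the nitro member and 10.2 kcal/mol for the 3-chlorophenyl member, a gap of 1.3 kcal/mol with the nitro member as the lower. At ωB97M-V/def2-TZVP one finds a barrier of 8.8 kcal/mol for the nitro member and of 9.5 kcal/mol for the 3-chlorophenyl member; the gap, 0.7 kcal/mol, is too close to call. Between M06-2X/def2-TZVP and ωB97M-V/def2-TZVP the two barriers move by -0.1 kcal/mol (the nitro member) and -0.7 kcal/mol (the 3-chlorophenyl member); taken as the 3-chlorophenyl member's barrier less the nitro member's, the gap is +1.3 kcal/mol at M06-2X/def2-TZVP and +0.7 kcal/mol at ωB97M-V/def2-TZVP, a move of 0.6 kcal/mol. Taking the counted pairs of the class together, 217 pairs of 172 reactions, barriers move by 0.7 kcal/mol in the median, gaps by 0.2 kcal/mol, each taken without its sign; in eight of ten pairs the gap moves by 0.4 kcal/mol at most; counted over the 104 pairs whose gap is called at M06-2X/def2-TZVP: the same order at ωB97M-V/def2-TZVP in 95, the other order in none, too close to call in 9; this pair is one of those counted. Should a further pair of this class come up, the gap at M06-2X/def2-TZVP carries over to ωB97M-V/def2-TZVP as it is, within 0.4 kcal/mol in eight cases of ten; the barriers themselves move at least twice as far: 0.7 kcal/mol in the median against 0.2 kcal/mol; these numbers leave aside how near either level comes to the truth. For this pair the gap's move is 0.6 kcal/mol: beyond the 0.4 kcal/mol that covers eight cases of ten; the nitro member has the lower barrier at M06-2X/def2-TZVP; at ωB97M-V/def2-TZVP the two are too close to call.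

How often such an estimate holds was counted on some computed cases of the class; for further cases it may hold less often.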